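`C/[N:7]=[CH:1]/[O:2][C:5](=O)c1ccccc1>>C[N:7]([CH:1]=[O:2])[C:5](=O)c1ccccc1`

`C/[N:7]=[CH:1]/[O:2][C:5](=O)C1CCCC1>>C[N:7]([CH:1]=[O:2])[C:5](=O)C1CCCC1`

As drawn, from left to right, either reaction is a Mumm rearrangement.

One swap separates the two structures: the group on C5 is a phenyl ring in the phenyl member and a cyclopentyl ring in the cyclopentyl member, and everything else is drawn alike. Apart from its ring group, each reactant is an open chain. A methyl group sits on N7, N7 is double-bonded to C1, and C1 carries one hydrogen and a single bond to O2. O2 is single-bonded to C5, a carbonyl carbon that also bears the ring group. In both reactions, N7-C5 forms and O2-C5 breaks, so the acyl unit built on C5 passes from O2 to N7. In the same step, C1-O2 rises to a double bond and C1-N7 drops to a single bond. The varied ring is bonded directly to C5, an atom that gains one bond and loses another, so the change sits on a reacting atom. Each product is an imide, with N7 carrying the methyl group, a formyl group made of C1 and O2, and the acyl group. For the phenyl member that acyl group is benzoyl; for the cyclopentyl member it is cyclopentanecarbonyl.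

A gap is called only where it is larger than 1.0 kcal/mol; one set of geometries, from B3LYP-D3(BJ)/def2-SVP, serves both levels; a barrier means, for both members, the height above the reactant at its lowest located minimum; electronic energy and the gas phase apply to every barrier here.

At B3LYP/def2-SVP the calculation gives 24.6 kcal/mol for the phenyl member and 20.8 kcal/mol for the cyclopentyl member; the cyclopentyl member's is the lower by 3.8 kcal/mol.

At B3LYP-D3(BJ)/def2-SVP, the phenyl member has a barrier of 22.7 kcal/mol and the cyclopentyl member one of 19.2 kcal/mol; the gap is 3.5 kcal/mol, and the lower barrier is the cyclopentyl member's.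

The barriers move by -1.9 kcal/mol for the phenyl member and by -1.6 kcal/mol for the cyclopentyl member between B3LYP/def2-SVP and B3LYP-D3(BJ)/def2-SVP; the cyclopentyl member's barrier less the phenyl member's makes a gap of -3.8 kcal/mol before the change and of -3.5 kcal/mol after, a move of 0.3 kcal/mol.

With 136 pairs of 109 reactions of this class counted, the sizes of the moves have these medians: 1.3 kcal/mol for a barrier, 0.6 kcal/mol for a gap; for eight of ten gaps the move is 1.4 kcal/mol or less; 92 of the pairs have a gap that is called at B3LYP/def2-SVP: at B3LYP-D3(BJ)/def2-SVP the order is kept in 67 of these, turned round in none and too close to call in 25; this pair is among those counted.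

Turning to a further pair of the class, what the gap is at B3LYP/def2-SVP serves as the estimate at B3LYP-D3(BJ)/def2-SVP, and eight of ten stay within 1.4 kcal/mol of that; against a gap's 0.6 kcal/mol, a barrier's own median move is 1.3 kcal/mol: twice as much or more; how true either level is lies outside these numbers.

With 0.3 kcal/mol, the move of this pair's gap lies within the allowance of 1.4 kcal/mol; and the order stands: the lower barrier is the cyclopentyl member's at B3LYP/def2-SVP and at B3LYP-D3(BJ)/def2-SVP.

How often such an estimate holds was counted on some computed cases of the class; for further cases it may hold less often.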